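Which bonds have to be made and broken between the labelled atoms of `[N-:1]=[N+:7]=[O:8].Cc1ccc([C:6]#[C:3]C)cc1>>Cc1ccc(-[c:6]2[o:8][n:7][n:1][c:3]2C)cc1`, and what stands at those atoms on each side?

As drawn, from left to right, this step is a 1,3-dipolar cycloaddition of nitrous oxide to an alkyne.

O8-C6 and N1-C3 have to be made, and no bond has to be broken outright: each atom keeps the partners it has on the left. Two molecules stand on the left. Nitrous oxide is an open chain of three atoms, with N1 doubly bonded to N7 and N7 doubly bonded to O8; N1 carries a formal negative charge and N7 a formal positive charge. The second molecule is an alkyne whose triple bond joins C6 and C3. C6 carries a para-methylphenyl group, and C3 carries a methyl group. The two end atoms of the chain are the ones that take up new partners: O8 is joined to the aryl-bearing C6, and N1 to the methyl-bearing C3. One molecule stands on the right, with a ring of five atoms running O8, N7, N1, C3, C6 and back to O8. This ring holds one oxygen, two nitrogens and two carbons, and it is drawn with no formal charges. C6-C3, a triple bond on the left, is a ring bond on the right, and O8-N7 and N7-N1, each double on the left, are ring bonds as well.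

Each reaction energy is taken between the separate, relaxed molecules of the two sides; the comparison is of electronic energies in the gas phase; one set of geometries, optimised at B3LYP-D3(BJ)/def2-SVP, serves both levels. This step's reaction energy reads -38.9 kcal/mol at B3LYP/def2-SVP and -44.3 kcal/mol at B3LYP-D3(BJ)/def2-SVP: a shift of -5.4 kcal/mol. For this class (56 counted steps), the shift has its median at -5.3 kcal/mol; -6.6 kcal/mol to -4.1 kcal/mol holds eight of ten; among those counted, this step lies inside that span. For a further step in this class, its reaction energy at B3LYP/def2-SVP less 5.3 kcal/mol stands for the one at B3LYP-D3(BJ)/def2-SVP, allowing 1.3 kcal/mol, as far as that span reaches from the median; what the margin covers is the shift's spread among the counted steps, not the error of either level. Worked on this step, -38.9 kcal/mol less 5.3 kcal/mol makes -44.2 kcal/mol, where B3LYP-D3(BJ)/def2-SVP gives -44.3 kcal/mol; the difference, 0.1 kcal/mol, is inside the margin.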